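Four bonds have to be followed here, and each can be read off the labelled reaction `C[C@H:8]1[O:3][C@H:5]1C#N>>C[C-:8]=[O+:3][CH2:5]C#N`. C5-H8 forms. C8-H8 breaks. C8-C5 breaks. C8-O3, drawn single in the reactant, rises to a double bond. The reactant `C[C@H:8]1[O:3][C@H:5]1C#N` is an epoxide, a three-membered ring of C8, O3 and C5, with a methyl group on C8 and a cyano group on C5. The product `C[C-:8]=[O+:3][CH2:5]C#N` is an open chain: C8 has given up its hydrogen and carries a formal negative charge, O3 carries a formal positive charge, and C5 has become a methylene carbon between O3 and the cyano group. At the saddle point, three of the four named atoms form a ring, and one of the changing bonds lies outside it.

What has to be known before any height is quoted? A sceptic asks where the structures come from. The saddle point and the minima on both sides of it were optimised at B3LYP-D3(BJ)/def2-SVP in the gas phase; every other level named below is a single point on those same structures. The convention comes next: what follows is electronic energy at B3LYP-D3(BJ)/def2-SVP in the gas phase wherever nothing else is named, with each barrier counted from the minimum at the reactant end of the path.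

How high does the saddle point stand at the geometry's own level? The optimised structures yield a barrier of 80.3 kcal/mol in electronic energy above the minimum at the reactant end of the path at B3LYP-D3(BJ)/def2-SVP in the gas phase.

What does the same method without its dispersion term make of this step? That single point returns a barrier of 80.7 kcal/mol in electronic energy above the minimum at the reactant end of the path at B3LYP/def2-SVP//B3LYP-D3(BJ)/def2-SVP in the gas phase. And what does the third level say of the same structures? Here the calculation finds a barrier of 79.9 kcal/mol in electronic energy above the minimum at the reactant end of the path at ωB97M-V/def2-TZVP//B3LYP-D3(BJ)/def2-SVP in the gas phase.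

Where does the open-chain product lie against the epoxide? At the geometry's own level the step has a 40.5 kcal/mol reaction energy in electronic energy between the minima at the two ends of the path at B3LYP-D3(BJ)/def2-SVP in the gas phase. The dispersion-free single points come to a 39.6 kcal/mol reaction energy in electronic energy between the minima at the two ends of the path at B3LYP/def2-SVP//B3LYP-D3(BJ)/def2-SVP in the gas phase. The third level has a 39.8 kcal/mol reaction energy in electronic energy between the minima at the two ends of the path at ωB97M-V/def2-TZVP//B3LYP-D3(BJ)/def2-SVP in the gas phase.

How much of the barrier hangs on the choice of level? As for the dispersion term, at B3LYP-D3(BJ)/def2-SVP, in electronic energy, the D3(BJ) dispersion term moves the barrier, counted from the minimum at the reactant end of the path, by 0.4 kcal/mol, which counts as about the same. As for the third level, in electronic energy in the gas phase, the change from B3LYP-D3(BJ)/def2-SVP to ωB97M-V/def2-TZVP//B3LYP-D3(BJ)/def2-SVP moves the barrier, counted from the minimum at the reactant end of the path, by 0.3 kcal/mol, which counts as about the same.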